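I start with the bonds in `COC(=O)[C:8]1=[C:9](C(C)(C)C)[O:1][C:5](=[O:6])[C:10]1=[O:4]>>COC(=O)[C:8]([C:9](C(C)(C)C)=[O:1])=[C:10]=[O:4].[C-:5]#[O+:6]`. O1-C5 breaks. C5-C10 breaks. No atom gains a new partner.

Now I read the ring. C8, C9, O1, C5 and C10 make a five-membered ring. C9 carries the tert-butyl group. C8 carries the ester group. C10 carries O4, and C5 carries O6. Both breaking bonds end at C5, so C5 leaves the ring with O6 as carbon monoxide. What stays behind is an open chain.

Next I settle the atoms of that chain. O1-C9 rises to a double bond. C8-C9 drops to a single bond. C10-C8 rises to a double bond. C10 ends with double bonds to both C8 and O4. C5-O6 ends as the triple bond of carbon monoxide. That is the whole bookkeeping, and I commit to it.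

The step drawn here, read from left to right, is a loss of carbon monoxide from a furan-2,3-dione to an alpha-oxoketene.

Now I need the saddle point between the two sides. It was optimised at B3LYP-D3(BJ)/def2-SVP, along with the minima on both sides. I call that the geometry's own level. Every other level here is a single point on those structures. Two questions stay open. What does each other level do to the barrier? How high is the barrier at each level?

What follows is electronic energy at B3LYP-D3(BJ)/def2-SVP in the gas phase wherever nothing else is named, with each barrier counted from the reactant at its lowest located minimum.

I take the levels one functional after another, and one basis set after another. I begin with the first functional.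

To start, going from B3LYP-D3(BJ)/def2-SVP to B3LYP/def2-SVP//B3LYP-D3(BJ)/def2-SVP, in electronic energy in the gas phase, moves the barrier, counted from the reactant at its lowest located minimum, by 0.7 kcal/mol, which counts as about the same. Next, going from B3LYP-D3(BJ)/def2-SVP to B3LYP-D3(BJ)/def2-TZVP//B3LYP-D3(BJ)/def2-SVP, in electronic energy in the gas phase, lowers the barrier, counted from the reactant at its lowest located minimum, by 3.5 kcal/mol.

The three levels that remain share one functional. I go through them in turn.

Here, going from B3LYP-D3(BJ)/def2-SVP to M06-2X/6-311+G(d,p)//B3LYP-D3(BJ)/def2-SVP, in electronic energy in the gas phase, lowers the barrier, counted from the reactant at its lowest located minimum, by 1.5 kcal/mol. Then, going from B3LYP-D3(BJ)/def2-SVP to M06-2X/6-31G(d)//B3LYP-D3(BJ)/def2-SVP, in electronic energy in the gas phase, raises the barrier, counted from the reactant at its lowest located minimum, by 1.5 kcal/mol. And finally, going from B3LYP-D3(BJ)/def2-SVP to M06-2X/def2-TZVP//B3LYP-D3(BJ)/def2-SVP, in electronic energy in the gas phase, moves the barrier, counted from the reactant at its lowest located minimum, by 0.3 kcal/mol, which counts as about the same.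

That settles the first question. Now the second one, in the same order of levels.

The barrier in electronic energy above the reactant at its lowest located minimum in the gas phase, always with the saddle point and the minima on both sides as optimised at B3LYP-D3(BJ)/def2-SVP, comes to 31.4 kcal/mol at B3LYP-D3(BJ)/def2-SVP, 32.1 kcal/mol at B3LYP/def2-SVP, 27.9 kcal/mol at B3LYP-D3(BJ)/def2-TZVP, 29.9 kcal/mol at M06-2X/6-311+G(d,p), 32.9 kcal/mol at M06-2X/6-31G(d) and 31.1 kcal/mol at M06-2X/def2-TZVP.

One thing remains: the two ends of the path, the closed ring on one side, and the open chain with carbon monoxide on the other. I take the levels in the same order again.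

I write down a reaction energy in electronic energy between the separate, relaxed molecules of the two sides at B3LYP-D3(BJ)/def2-SVP in the gas phase that comes to 19.4 kcal/mol. Next comes a reaction energy in electronic energy between the separate, relaxed molecules of the two sides at B3LYP/def2-SVP//B3LYP-D3(BJ)/def2-SVP in the gas phase that comes to 16.2 kcal/mol. Then I note a reaction energy in electronic energy between the separate, relaxed molecules of the two sides at B3LYP-D3(BJ)/def2-TZVP//B3LYP-D3(BJ)/def2-SVP in the gas phase that comes to 12.7 kcal/mol. For the three remaining levels, I start with a reaction energy in electronic energy between the separate, relaxed molecules of the two sides at M06-2X/6-311+G(d,p)//B3LYP-D3(BJ)/def2-SVP in the gas phase that comes to 10.8 kcal/mol. Then I have a reaction energy in electronic energy between the separate, relaxed molecules of the two sides at M06-2X/6-31G(d)//B3LYP-D3(BJ)/def2-SVP in the gas phase that comes to 17.3 kcal/mol. I close with a reaction energy in electronic energy between the separate, relaxed molecules of the two sides at M06-2X/def2-TZVP//B3LYP-D3(BJ)/def2-SVP in the gas phase that comes to 11.8 kcal/mol.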